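Two rival paths leave one small ring, drawn as `CC(=O)OC1=CC(=O)[C@@H]1Cl` on the Z-alkene path and as its mirror image `CC(=O)OC1=CC(=O)[C@H]1Cl` on the E-alkene path. The hand drawn is arbitrary: either enantiomer can take either path. The ring has four carbon atoms and carries a ketone, a chlorine and an acetate group. The labelled form `CC(=O)O[C:4]1=[CH:8][C:9](=O)[C@@H:3]1Cl` names them: C9 is the carbonyl carbon, C3 bears the chlorine and one hydrogen, C4 bears the acetate oxygen, and C8 bears one hydrogen and is double-bonded to C4.

Do the two paths differ in their bonds? They do not, as the drawn reactions `CC(=O)O[C:4]1=[CH:8][C:9](=O)[C@@H:3]1Cl>>CC(=O)O/[C:4]([CH:8]=[C:9]=O)=[CH:3]\Cl` and `CC(=O)O[C:4]1=[CH:8][C:9](=O)[C@H:3]1Cl>>CC(=O)O/[C:4]([CH:8]=[C:9]=O)=[CH:3]/Cl` make plain. Bond orders are Wiberg bond orders in the IAO basis, at B3LYP-D3(BJ)/def2-SVP. In both reactions C9-C3 breaks and the ring opens. C8-C4 drops to a single bond, while C9-C8 and C4-C3 each rise to a double bond. The product is an open chain with a ketene at one end and a chlorine-bearing alkene at the other.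

What differs, then, is the place of the chlorine on the new alkene. In the Z-alkene, the chlorine on C3 stands on the same side of the C4-C3 double bond as the acetate oxygen on C4. In the E-alkene, it stands on the opposite side. Three questions are open. How far has the ring opened at each transition state? How high is each barrier? Does the position of the chlorine change the energy of the open chain?

Start with the bond that breaks. How far apart are C9 and C3 at the saddle point of each path? The optimised structure on the Z-alkene path has C9-C3 at 2.13 Å at the Z-alkene transition state. Its counterpart on the E-alkene path has C9-C3 at 2.17 Å at the E-alkene transition state.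

Next come the energies. The level is ωB97M-V/def2-TZVP//B3LYP-D3(BJ)/def2-SVP in the gas phase and the energies are given in electronic energy, unless something else is named; a barrier is counted from the reactant at its lowest located minimum. For the two ring openings, from the E-alkene path to the Z-alkene path the barrier in electronic energy above the reactant at its lowest located minimum at ωB97M-V/def2-TZVP//B3LYP-D3(BJ)/def2-SVP in the gas phase goes down by 8.1 kcal/mol, from 32.9 kcal/mol to 24.8 kcal/mol. The Z-alkene path is favoured over the E-alkene path, of the paths computed.

Does the gap between the transition states reappear between the two open chains? In the calculation, the reaction energy in electronic energy between the separate, relaxed molecules of the two sides at ωB97M-V/def2-TZVP//B3LYP-D3(BJ)/def2-SVP in the gas phase on the E-alkene path, 2.2 kcal/mol, and that on the Z-alkene path, 2.1 kcal/mol, are about the same.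

What sets the two transition states apart, then? Take the breaking bond again, side by side: C9-C3 at the E-alkene transition state, 2.17 Å, is longer than that bond at the Z-alkene transition state, 2.13 Å. And where does each saddle point stand along its own path? Here the Z-alkene transition state is central, and the E-alkene transition state is late.

One question remains: how do the barriers look at the level used for the geometries? There, the barrier in electronic energy above the reactant at its lowest located minimum at B3LYP-D3(BJ)/def2-SVP in the gas phase on the E-alkene path, 29.7 kcal/mol, is higher than that on the Z-alkene path, 21.3 kcal/mol.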